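The reactant `C[CH:7](N)[NH:9][CH:3](O)[CH:2](C)C` is an open chain built around the secondary amine nitrogen N9. On one side of N9 stands C7, which carries a methyl group, a primary amino group and the hydrogen H7. On the other side stands C3, which carries a hydroxyl group and is joined to C2, the central carbon of an isopropyl group. The products are `C/[C:7](N)=[NH+:9]/[CH-:3]O` and propane, `C[CH2:2]C`. To get there, C3-C2 breaks, C7-H7 breaks and C2-H7 forms, while C7-N9, drawn single in the reactant, rises to a double bond. In the nitrogen-containing product N9 bears a formal positive charge and C3 a formal negative charge. The atoms H7, C7, N9, C3 and C2 form a ring of five atoms at the transition state, so the hydrogen is handed over within one molecule.

From the structures alone, the forecaster reasoned that the two nitrogen atoms on C7 should make H7 easy to give up. It reasoned that C2 would accept the hydrogen only once the bond to C3 had begun to come apart. The forecaster therefore pictured a path in two stages, with carbon-carbon stretching and charge separation expected to come first and the hydrogen transfer second. Within the transfer, the donor bond was expected to loosen before the new bond to C2 had developed. The forecaster thought that a charge-separated product would cost much energy, and it reasoned that the transition state should therefore be late. Two bonds would be given up against one new bond and a weak pi bond, so the forecaster expected a very high barrier.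

Two conventions are needed before the path is followed: by bond order is meant the Wiberg bond order in the IAO basis, and energies are given in electronic energy at B3LYP-D3(BJ)/def2-SVP in the gas phase, unless something else is named, and a barrier is counted from the minimum at the reactant end of the path. The place to look midway is the carbon-carbon bond and the position of H7 between its two carbons: 50% into the stretch of the path in which the bonds change, the electronic energy at B3LYP-D3(BJ)/def2-SVP in the gas phase stands at 65.9 kcal/mol above the minimum at the reactant end of the path; C2-H7 is 1.89 Å long (bond order 0.09), C3-C2 is 2.50 Å long (0.52), C7-H7 is 1.10 Å long (0.84). As to the location of the summit, the transition state comes at 72% of the stretch of the path in which the bonds change. The saddle point stands at a barrier in electronic energy above the minimum at the reactant end of the path at B3LYP-D3(BJ)/def2-SVP in the gas phase that comes to 75.8 kcal/mol. A single-point energy on the same geometry yields a barrier in electronic energy above the minimum at the reactant end of the path at ωB97M-V/def2-TZVP//B3LYP-D3(BJ)/def2-SVP in the gas phase that comes to 86.4 kcal/mol. The blind forecast of 62.0 kcal/mol for the barrier in electronic energy above the minimum at the reactant end of the path at B3LYP-D3(BJ)/def2-SVP in the gas phase came out 13.8 kcal/mol too low. The character of the saddle point can be judged from the bond changes: the blind forecast that the transition state would be late does not hold: judged by how far the bond changes have come, the transition state is central.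

Just beyond the summit, the hydrogen is again the atom to watch, along with what remains between C3 and C2: 76% into the stretch of the path in which the bonds change, the electronic energy at B3LYP-D3(BJ)/def2-SVP in the gas phase stands at 73.7 kcal/mol above the minimum at the reactant end of the path; C2-H7 is 1.32 Å long (bond order 0.62), C3-C2 is 2.68 Å long (0.16), C7-H7 is 1.50 Å long (0.33). The midpoints of the two bonds to H7 locate the transfer on the path: C7-H7 is half changed at 73% of the stretch of the path in which the bonds change, and C2-H7 is half changed at 73% of that stretch. Turning to the sequence of these two bonds: the blind forecast that C7-H7 would change before C2-H7 along the path does not hold: along the path C2-H7 and C7-H7 change together. For the carbon-carbon bond, C3-C2 is half changed at 56% of the stretch of the path in which the bonds change. On the profile as a whole, the blind forecast that the path would run in two stages does not hold: the path has a single stage.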